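A methyl group and a nitro group sit on one ring carbon of the reactant in `C1CCC[C:1]([CH3:7])([N+:5](=[O:4])[O-:6])CC1>>C1CCC[C:1](=[CH2:7])CC1.[N:5](=[O:4])[OH:6]`. The step drawn here, read from left to right, is a five-centre loss of nitrous acid from a nitroalkane. The reactant, `[CH3:7][C:1]1([N+:5](=[O:4])[O-:6])CCCCCC1`, is a nitroalkane built on a ring of seven carbon atoms. The substituted ring carbon is C1; besides N5 of the nitro group and C7 of the methyl group, it bears two ring methylene carbons and no hydrogen. C7 carries three hydrogens, one of them H7. N5 bears O4 by a double bond and O6 by a single bond, with a formal positive charge on N5 and a formal negative charge on O6. Along the bonds, H7, C7, C1, N5 and O6 make a chain of five atoms, with H7 and O6 at its two ends. The product side holds two molecules. One is the hydrocarbon `[CH2:7]=[C:1]1CCCCCC1`, in which C7 is a methylene end with two hydrogens left. The other is nitrous acid, `[O:4]=[N:5][OH:6]`, in which O6 carries the former H7 and neither N5 nor O6 has a formal charge. H7 passes from C7 to O6: the H7-O6 bond forms and the H7-C7 bond breaks. The C1-N5 bond breaks as well, and N5 leaves C1 with both its oxygens. C7-C1 rises to a double bond. One set of geometries, optimised at B3LYP-D3(BJ)/def2-SVP, serves both levels; by reaction energy is meant the difference between the separate, relaxed molecules of the two sides; the energies are electronic, in the gas phase. The reaction energy of this step is 28.6 kcal/mol at B3LYP-D3(BJ)/def2-SVP, 21.7 kcal/mol at B3LYP-D3(BJ)/def2-TZVP; that is a shift of -6.9 kcal/mol. For this class (94 counted steps), the median shift is -6.4 kcal/mol and eight of ten fall between -7.4 kcal/mol and -5.5 kcal/mol; this step is among those counted and lies inside that span. On a further step of the class, its reaction energy at B3LYP-D3(BJ)/def2-SVP less 6.4 kcal/mol stands for the one at B3LYP-D3(BJ)/def2-TZVP, usually to within 1.0 kcal/mol, that span's farthest reach from its median; the margin is on the shift between the two levels alone, not on how accurate either level is. Applied to this step, the rule turns 28.6 kcal/mol into 22.2 kcal/mol (less 6.4 kcal/mol); the value computed at B3LYP-D3(BJ)/def2-TZVP is 21.7 kcal/mol, 0.5 kcal/mol away, inside the margin; the rule aside, 6.9 kcal/mol separates the value at B3LYP-D3(BJ)/def2-SVP from the value at B3LYP-D3(BJ)/def2-TZVP.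

How often such an estimate holds was counted on some computed cases of the class; for further cases it may hold less often.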